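A: What is "the barrier" of this step, when one saddle point seems to carry several numbers?

B: Start with the drawing: `C[N:10]=[C:1]=[N:7]c1ccc(C#N)cc1.[O:4]=[CH:6][OH:5]>>C/[N:10]=[C:1](/[NH:7]c1ccc(C#N)cc1)[O:4][CH:6]=[O:5]`. C1 is double-bonded to two nitrogens, N10 and N7. N10 carries a methyl group, and N7 carries a benzene ring with a cyano group para to it. In the other partner, C6 carries one hydrogen, a doubly bonded oxygen O4 and a singly bonded oxygen O5, and O5 holds H5.

The step drawn here, read from left to right, is an addition of a carboxylic acid to a carbodiimide over a ring of six, giving the O-acylisourea.

N7-H5 and C1-O4 are the new bonds, and O5-H5 breaks. C6-O5 rises to a double bond, O4-C6 drops to a single bond, and N7-C1 drops to a single bond.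

Two questions are open. How high is the saddle point in each kind of energy? And from which starting point is its height counted?

We need a convention before any height can be named. What follows is electronic energy at ωB97M-V/def2-TZVP on geometries from B3LYP-D3(BJ)/def2-SVP in the gas phase, with each barrier counted from the separated molecules, wherever nothing else is named. On that footing the calculation gives a barrier of 7.1 kcal/mol in electronic energy above the separated molecules at ωB97M-V/def2-TZVP//B3LYP-D3(BJ)/def2-SVP in the gas phase. Next comes a barrier of 6.0 kcal/mol in electronic energy with zero-point energy above the separated molecules at ωB97M-V/def2-TZVP//B3LYP-D3(BJ)/def2-SVP in the gas phase. The step after that on the ladder is a barrier of 5.4 kcal/mol in enthalpy above the separated molecules at ωB97M-V/def2-TZVP//B3LYP-D3(BJ)/def2-SVP in the gas phase.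

The free energy of activation is the free-energy difference between the saddle point and the starting state, the quantity that enters the rate constant of transition state theory. For this step the computed value is a barrier of 18.3 kcal/mol in free energy (harmonic, 1 atm) above the separated molecules at ωB97M-V/def2-TZVP//B3LYP-D3(BJ)/def2-SVP in the gas phase. The treatment of the low modes is the next choice, and it brings a barrier of 18.6 kcal/mol in free energy (low modes after Grimme, 1 atm) above the separated molecules at ωB97M-V/def2-TZVP//B3LYP-D3(BJ)/def2-SVP in the gas phase. The standard state is the remaining choice. With harmonic modes the saddle point carries a barrier of 16.4 kcal/mol in free energy (harmonic, 1 M) above the separated molecules at ωB97M-V/def2-TZVP//B3LYP-D3(BJ)/def2-SVP in the gas phase. With the low modes treated after Grimme, it carries a barrier of 16.7 kcal/mol in free energy (low modes after Grimme, 1 M) above the separated molecules at ωB97M-V/def2-TZVP//B3LYP-D3(BJ)/def2-SVP in the gas phase.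

Now the starting point. So far the zero has been the separated molecules. The calculation also reports a barrier of 17.3 kcal/mol in electronic energy above the complex of the two partners at ωB97M-V/def2-TZVP//B3LYP-D3(BJ)/def2-SVP in the gas phase. Its free-energy counterpart is a barrier of 15.9 kcal/mol in free energy (low modes after Grimme, 1 M) above the complex of the two partners at ωB97M-V/def2-TZVP//B3LYP-D3(BJ)/def2-SVP in the gas phase.

How far apart do the two zeros lie? Counted from the complex of the two partners the barrier in electronic energy at B3LYP-D3(BJ)/def2-SVP in the gas phase is 14.1 kcal/mol higher than counted from the separated molecules. Keep basis-set superposition in mind: with a double-zeta basis, partners that sit close use each other's basis functions, so the complex and the saddle point both come out a few kcal/mol too low relative to the separated molecules.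

Where does the step lead? The path shows a reaction energy of -5.4 kcal/mol in electronic energy between the minima at the two ends of the path at B3LYP-D3(BJ)/def2-SVP in the gas phase. The step has a reaction energy of -5.9 kcal/mol in electronic energy between the minima at the two ends of the path at ωB97M-V/def2-TZVP//B3LYP-D3(BJ)/def2-SVP in the gas phase.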